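`c1c2c([c:3]([C:5](=[O:1])[N:4]([CH2:2]c3ccc(C#N)cc3)[CH:6]3CCNCC3)sc2cc(F)c1)Cl`

Start at the nitrile and cross the benzene ring to the carbon opposite it, which carries benzyl carbon C2. From C2, step onto N4, the busy junction here. N4 also holds C6, a ring carbon of the piperidine, whose far nitrogen carries a hydrogen. Its third partner is C5, the carbonyl carbon with O1 on it. C5 then reaches C3, a thiophene carbon beside the sulfur of a benzothiophene, with chlorine on the neighbouring ring carbon and fluorine out on the benzo ring. The moving part sits right at that junction, C5-N4. What happens here is a turn about the carbon-nitrogen bond in a tertiary amide. Start and end are drawn alike, and C5-N4 is the bond to watch. Behind the energies and coordinates stands a neural network potential named OrbMol v2.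

The forecaster saw a note on the starting form, the drawing and the kind of step, and no number. It reasoned that the nitrogen fed its lone pair into the carbonyl, that turning about C5-N4 cut off this donation, and that the top of the climb ought to sit near a right-angle twist with the nitrogen pushed out of plane. It took an ordinary tertiary amide as its baseline and then looked for features that trimmed the cost. The branched carbon C6 and the benzyl group crowded the flat starting form, it judged, and the chlorine pushed the benzothiophene out of the carbonyl plane, where the ring pressed on whichever nitrogen substituent stood on its side. The aryl ring also donated a little into the carbonyl and weakened the nitrogen's own donation, which led it to place the barrier under the baseline. For the end it pictured the branched carbon beside the oxygen, with its hydrogen tucked inward, and the slim benzyl arm facing the aryl ring and perhaps stacking with it, and it called that form the more stable one. At the saddle it had the axis giving up its double-bond character and stretching well past its starting length.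

Now the calculation, geometry first. OrbMol v2 was built to copy ωB97M-V in def2-TZVPD. At the outset C2 stands on the side of O1, and at the finish C6 does. At the outset the dihedral angle O1-C5-N4-C2 is about 0°, at the top 77°, at the finish about 170°, and the torsion O1-C5-N4-C6 goes from about -175° through -72° at the top to about -5°. At the top both groups on N4 lean toward O1, one on each face of the carbonyl plane. C5-C3 turns as well on the way, and C5-C3 reads 1.47 Å at the top, against 1.50 Å at the outset and 1.50 Å at the finish. At the outset C5-N4 is 1.36 Å, at the top 1.43 Å, at the finish 1.36 Å. The forecast of 1.45 Å for the axis at the transition state turned out 0.02 Å too long. The angle sum at N4 is 360° at the outset, about 350° at the top and 360° at the finish, while C5-O1 moves from 1.22 Å through 1.21 Å at the top to 1.22 Å.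

Counting starts at the starting minimum, in gas-phase electronic energy. The computation gives a 16.3 kcal/mol barrier. A single starting conformer underlies the barrier. The end lies 1.5 kcal/mol above the start, which leaves a barrier of 14.8 kcal/mol for the way back. Only one of the two ways over the top was followed. The guess for the barrier, 14.0 kcal/mol, ended up 2.3 kcal/mol too low, and on end minus start the forecaster offered -1.5 kcal/mol, which is 3.0 kcal/mol too low.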